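Groups at the reacting atoms, read off the drawing: `C[c:2]1[cH:3][cH:4]c(=O)o[cH:8]1.CN(C)C(=O)[C:1]#[CH:7]>>CN(C)C(=O)[C:1]1=[CH:7][C@H:8]2OC(=O)[C@@H:4]1[CH:3]=[C:2]2C`. As drawn, from left to right, this step is a Diels-Alder reaction of a 2-pyrone with an alkyne.

The ring of the pyrone `C[c:2]1[cH:3][cH:4]c(=O)o[cH:8]1` has six atoms as drawn, five carbons and one oxygen. C4 and C8 are the two ring carbons that take up new bonds. C4 bears a hydrogen and is bonded to the ring carbonyl carbon. C8 also bears a hydrogen and is bonded to the ring oxygen. One path round the ring from C4 to C8 runs through the ester group, carbonyl carbon and then ring oxygen. The other path runs through C3 and C2. C3 bears a hydrogen, and C2 bears the methyl group and is bonded to C8. In the alkyne `[CH:7]#[C:1]C(=O)N(C)C`, C1 and C7 are the two ends of the triple bond. C1 carries the dimethylamide group, attached through its carbonyl carbon, and C7 is the terminal carbon with one hydrogen.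

Two bonds form: C4-C1 and C8-C7. Inside the pyrone ring, C4-C3 drops to a single bond, C2-C8 drops to a single bond, and C3-C2 rises to a double bond. C1-C7 changes from a triple bond to a double bond.

New in the product `C[C:2]1=[CH:3][C@H:4]2C(=O)O[C@@H:8]1[CH:7]=[C:1]2C(=O)N(C)C` is the six-membered all-carbon ring C1, C7, C8, C2, C3, C4. C4 and C8 are now bridgeheads, each still with its hydrogen, joined by three two-atom bridges: the ester group, C3-C2 with the methyl group on C2, and C1-C7 with the dimethylamide group on C1.

Counted from the separated molecules: electronic energies, gas phase, geometries from B3LYP-D3(BJ)/def2-SVP throughout. From B3LYP-D3(BJ)/def2-SVP to B3LYP-D3(BJ)/def2-TZVP this step's barrier goes from 13.3 kcal/mol to 16.6 kcal/mol: by +3.3 kcal/mol. Over 77 steps of the class, computed alike, that change has a median of +3.7 kcal/mol; its middle eight tenths run from +3.1 kcal/mol to +4.6 kcal/mol: this step lies inside that span. In eight of ten or more of these steps the class's median, added to the barrier at B3LYP-D3(BJ)/def2-SVP, gave the barrier at B3LYP-D3(BJ)/def2-TZVP to within 0.9 kcal/mol: on a next step of the class computed alike allow for that much. For this step too the sum came within the allowance: 17.0 kcal/mol, 0.4 kcal/mol from its barrier at B3LYP-D3(BJ)/def2-TZVP; without the median added the miss is 3.3 kcal/mol; this step is one of the 77 steps counted.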